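`[CH:9]#[N+:7][NH-:3].CC(C)(C)O/[CH:5]=[CH:2]/C`

Ring to keep in view: the reacting atoms at the saddle point make a ring of five, C9, N7, N3, C2 and C5. The step as drawn: `[CH:9]#[N+:7][NH-:3].CC(C)(C)O/[CH:5]=[CH:2]/C>>CC(C)(C)O[C@@H:5]1[CH:9]=[N:7][NH:3][C@H:2]1C`. As drawn, from left to right, this step is a 1,3-dipolar cycloaddition of a nitrile imine to an alkene.

Reading the left side: C9 carries one hydrogen and is triple-bonded to N7, which holds the positive formal charge. N7 is joined to N3, which carries a hydrogen and the negative formal charge. In the alkene, C5 bears the oxygen of the tert-butyl ether and C2 bears a methyl group. Two bonds form on the way to the right side, C9-C5 and N3-C2, and these close the ring. C5-C2 drops to a single bond. C9-N7 is drawn triple on the left and double on the right.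

The saddle point and the minima on both sides were optimised at B3LYP-D3(BJ)/def2-SVP in the gas phase. Every other level below is a single point on those structures. Open questions for later me: how high is the barrier at each level, how far does each value lie from the geometry's own level, and what does the dispersion term do?

Energies are given in electronic energy at B3LYP-D3(BJ)/def2-SVP in the gas phase and a barrier is counted from the separated molecules, unless something else is named.

Home level first. The calculation puts the step at a barrier of 8.3 kcal/mol at B3LYP-D3(BJ)/def2-SVP in the gas phase, in electronic energy, above the separated molecules. For the two sides it has a -60.2 kcal/mol reaction energy at B3LYP-D3(BJ)/def2-SVP in the gas phase, in electronic energy, between the separate, relaxed molecules of the two sides.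

Now take the dispersion term away and keep the basis set, which is B3LYP/def2-SVP. This one comes to a barrier of 15.2 kcal/mol at B3LYP/def2-SVP//B3LYP-D3(BJ)/def2-SVP in the gas phase, in electronic energy, above the separated molecules. Beside that barrier stands a -53.7 kcal/mol reaction energy at B3LYP/def2-SVP//B3LYP-D3(BJ)/def2-SVP in the gas phase, in electronic energy, between the separate, relaxed molecules of the two sides. At B3LYP-D3(BJ)/def2-SVP, in electronic energy, the D3(BJ) dispersion term lowers the barrier, counted from the separated molecules, by 6.9 kcal/mol.

Next, the other small basis set, starting with the dispersion term in place. That choice yields a barrier of 6.9 kcal/mol at B3LYP-D3(BJ)/6-31G(d)//B3LYP-D3(BJ)/def2-SVP in the gas phase, in electronic energy, above the separated molecules. Its counterpart for the two sides is a -62.2 kcal/mol reaction energy at B3LYP-D3(BJ)/6-31G(d)//B3LYP-D3(BJ)/def2-SVP in the gas phase, in electronic energy, between the separate, relaxed molecules of the two sides. Set against B3LYP-D3(BJ)/def2-SVP, B3LYP-D3(BJ)/6-31G(d)//B3LYP-D3(BJ)/def2-SVP lowers the barrier, counted from the separated molecules, by 1.4 kcal/mol; both barriers are in electronic energy in the gas phase.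

Remove the dispersion term from that pairing and the entry reads as a barrier of 13.8 kcal/mol at B3LYP/6-31G(d)//B3LYP-D3(BJ)/def2-SVP in the gas phase, in electronic energy, above the separated molecules. With it goes a -55.7 kcal/mol reaction energy at B3LYP/6-31G(d)//B3LYP-D3(BJ)/def2-SVP in the gas phase, in electronic energy, between the separate, relaxed molecules of the two sides. Set against B3LYP-D3(BJ)/def2-SVP, B3LYP/6-31G(d)//B3LYP-D3(BJ)/def2-SVP raises the barrier, counted from the separated molecules, by 5.5 kcal/mol; both barriers are in electronic energy in the gas phase.

On to the remaining two levels, each with a functional of its own. One entry is a barrier of 8.0 kcal/mol at PBE0-D3(BJ)/def2-SVP//B3LYP-D3(BJ)/def2-SVP in the gas phase, in electronic energy, above the separated molecules. Paired with it comes a -68.8 kcal/mol reaction energy at PBE0-D3(BJ)/def2-SVP//B3LYP-D3(BJ)/def2-SVP in the gas phase, in electronic energy, between the separate, relaxed molecules of the two sides. Set against B3LYP-D3(BJ)/def2-SVP, PBE0-D3(BJ)/def2-SVP//B3LYP-D3(BJ)/def2-SVP moves the barrier, counted from the separated molecules, by 0.3 kcal/mol: the two values count as about the same; both barriers are in electronic energy in the gas phase.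

The last entry is a barrier of 12.9 kcal/mol at M06-2X/def2-TZVP//B3LYP-D3(BJ)/def2-SVP in the gas phase, in electronic energy, above the separated molecules. For the two sides it has a -62.5 kcal/mol reaction energy at M06-2X/def2-TZVP//B3LYP-D3(BJ)/def2-SVP in the gas phase, in electronic energy, between the separate, relaxed molecules of the two sides. Set against B3LYP-D3(BJ)/def2-SVP, M06-2X/def2-TZVP//B3LYP-D3(BJ)/def2-SVP raises the barrier, counted from the separated molecules, by 4.6 kcal/mol; both barriers are in electronic energy in the gas phase.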